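In `[CH2:1]=[CH2:4].CO[CH2:9][CH3:3]>>CO[CH:9]=[CH2:3].[CH3:4][CH3:1]` the bonds to be made are H9-C1 and C4-H3, and the bonds to be broken are C9-H9 and C3-H3. Its class: steps of two public data sets, computed anew, in which bonds between the same elements form, break and change their order in the same pattern. One reactant, `[CH2:1]=[CH2:4]`, is ethene: C1 and C4 are joined by a double bond, and each of these two carbons carries two hydrogens and nothing else. The other reactant, `CO[CH2:9][CH3:3]`, is ethyl methyl ether, an open chain in which an oxygen atom bears a methyl group on one side and an ethyl group on the other. C9 is the methylene carbon of the ethyl group, bonded to that oxygen, to C3 and to two hydrogens, one of which is H9. C3 is the methyl end of the same group, bonded to C9 and to three hydrogens, one of which is H3. The two reacting hydrogens thus stand on neighbouring carbons of one molecule. Of the four reacting carbons, C9 alone carries the oxygen; the other three have only carbon and hydrogen as neighbours. Both reactants are neutral, and neither contains a ring. H9 passes from C9 to C1, and H3 passes from C3 to C4, so ethene takes up both hydrogens that the ether gives up. At the saddle point the reacting atoms form a ring of six atoms: C9, H9, C1, C4, H3 and C3, in that order around it. C9-C3 rises to a double bond in `[CH2:3]=[CH:9]OC`, methyl vinyl ether, with C9 bearing the oxygen and one hydrogen and C3 bearing two hydrogens. C4-C1 drops to a single bond in `CC`, ethane, and each of its carbons now bears three hydrogens. The geometries come from B3LYP-D3(BJ)/def2-SVP; the barriers, electronic energies in the gas phase, count from the separated molecules. This step's barrier is 47.3 kcal/mol at B3LYP/def2-SVP and 43.2 kcal/mol at B3LYP-D3(BJ)/def2-SVP: it moves by -4.1 kcal/mol. For that change the class's median is -5.7 kcal/mol over 71 steps computed alike; eight of ten lie between -6.9 kcal/mol and -4.7 kcal/mol; this step lies over the upper end of that span. In eight of ten or more of these steps the class's median, added to the barrier at B3LYP/def2-SVP, gave the barrier at B3LYP-D3(BJ)/def2-SVP to within 1.2 kcal/mol: on a next step of the class computed alike allow for that much. On this step itself 47.3 kcal/mol with the median added gives 41.6 kcal/mol, 1.6 kcal/mol from the 43.2 kcal/mol at B3LYP-D3(BJ)/def2-SVP: outside that allowance; with nothing added the two barriers lie 4.1 kcal/mol apart; this step is one of the 71 steps counted.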